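Start at the reactant end of the path, with the two molecules as they are drawn. Here is the reaction: `CC(=O)[C:3](C)=[N+:8]=[N-:1].CC[CH:5]=[S:2]>>CC[C@H:5]1[N:1]=[N:8][C@@:3](C)(C(C)=O)[S:2]1`. The step drawn here, read from left to right, is a 1,3-dipolar cycloaddition of a diazo compound to a thiocarbonyl group.

Read the left side with me. In the diazo compound, C3 carries a methyl group and an acetyl group, and a double bond joins it to N8. N8 bears the formal positive charge, and a second double bond joins it to N1, which bears the formal negative charge. Now take the other molecule, `CC[CH:5]=[S:2]`. There, C5 carries an ethyl group and one hydrogen, and a double bond joins it to S2.

Next, read the right side. You see a ring of five atoms: S2, C3, N8, N1 and C5. Two bonds form, C3-S2 and N1-C5. C3-N8 drops to a single bond, and S2-C5 drops to a single bond. In the drawing, a double bond still joins N1 and N8. The methyl and acetyl groups stay on C3, and the ethyl group stays on C5. So S2 ends up bonded to two carbons, and N1 ends up bonded to C5.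

You will need two conventions from here on. Unless something else is named, an energy here is an electronic energy at B3LYP-D3(BJ)/def2-SVP in the gas phase and a barrier is counted from the complex of the two partners. The bond orders are of Wiberg's kind, in the IAO basis.

Now keep your eye on two pairs of atoms as we walk along the path: C3 with S2, and N1 with C5. The point at 27% of the stretch of the path in which the bonds change has an electronic energy at B3LYP-D3(BJ)/def2-SVP in the gas phase of 6.6 kcal/mol above the complex of the two partners, with 2.66 Å for C3-S2 (bond order 0.13), 2.40 Å for N1-C5 (0.16).

Where does the transition state lie? The transition state comes at 49% of the stretch of the path in which the bonds change.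

How high does it stand? The calculation gives a barrier of 9.6 kcal/mol above the complex of the two partners, in electronic energy at B3LYP-D3(BJ)/def2-SVP in the gas phase. Beside it stands a barrier of 11.5 kcal/mol above the complex of the two partners, in electronic energy at ωB97M-V/def2-TZVP//B3LYP-D3(BJ)/def2-SVP in the gas phase.

How far have the two forming bonds come at that transition state? The two forming bonds have made 36% of their change in bond order at the transition state, on average: by that measure (under 40% early, over 60% late) it is early; where it lies on the way, in per cent of the stretch, is another measure.

The path runs in one stage.

Pass over the saddle point, and look at the same two pairs of atoms, C3 with S2 and N1 with C5, once again. The point at 96% of the stretch of the path in which the bonds change has an electronic energy at B3LYP-D3(BJ)/def2-SVP in the gas phase of 11.6 kcal/mol below the complex of the two partners, with 2.03 Å for C3-S2 (bond order 0.83), 1.52 Å for N1-C5 (0.95).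

The path goes on beyond the point at 96% of that stretch: the energy there is still 4.3 kcal/mol above the minimum at the product end of the path. For the step as a whole, you have a reaction energy that comes to -15.9 kcal/mol between the minima at the two ends of the path, in electronic energy at B3LYP-D3(BJ)/def2-SVP in the gas phase. With the geometries unchanged, a better level, ωB97M-V/def2-TZVP, gives this step a reaction energy of -23.4 kcal/mol.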